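In `C[c:1]1[cH:2][cH:8]c(=O)o[cH:5]1.CS[C:4]#[C:6]C>>CS[C:4]1=[C:6](C)[C@H:5]2OC(=O)[C@@H:8]1[CH:2]=[C:1]2C`, the ring carbon C5 is bonded to the ring oxygen and to C1, which carries a methyl group, and C8 is bonded to the carbonyl carbon and to C2. On the other partner, C4 carries the methylthio group and C6 carries a methyl group. As drawn, from left to right, this step is a Diels-Alder reaction of a 2-pyrone with an alkyne. C8-C4 and C5-C6 form in the same step. C4-C6 goes from a triple to a double bond as drawn, and C2-C1 rises to a double bond. C8-C2 and C1-C5 each drop to a single bond.

From these structures the forecaster reasoned that the lactone carbonyl would drain density from the ring. It reasoned that the methylthio group would make the alkyne electron-rich. Such a polar match should ease the barrier relative to an unactivated diene and alkyne. Bending the flat ring into a boat should cost energy, and bending back the alkyne's substituents should cost energy too. The forecaster argued that turning three pi bonds into two sigma bonds and one pi bond should release much energy. It expected penalties from the bridged bicyclic lactone and from the lost stabilisation of the diene. These penalties should cancel part of that release.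

One convention applies to the energies from here on: the level is ωB97M-V/def2-TZVP//B3LYP-D3(BJ)/def2-SVP in the gas phase and the energies are given in electronic energy, unless something else is named; a barrier is counted from the separated molecules. The calculation yields a barrier of 24.4 kcal/mol in electronic energy above the separated molecules at ωB97M-V/def2-TZVP//B3LYP-D3(BJ)/def2-SVP in the gas phase. The blind forecast of 26.0 kcal/mol for the barrier in electronic energy above the separated molecules at ωB97M-V/def2-TZVP//B3LYP-D3(BJ)/def2-SVP in the gas phase lies 1.6 kcal/mol over the calculated value and counts as a hit.

Other kinds of energy describe the same saddle point. The zero-point correction gives a barrier of 25.1 kcal/mol in electronic energy with zero-point energy above the separated molecules at ωB97M-V/def2-TZVP//B3LYP-D3(BJ)/def2-SVP in the gas phase. The enthalpy comes to a barrier of 24.7 kcal/mol in enthalpy above the separated molecules at ωB97M-V/def2-TZVP//B3LYP-D3(BJ)/def2-SVP in the gas phase. The free energy of activation is the difference in Gibbs free energy between the saddle point and the separated molecules at a given temperature and standard state. The harmonic treatment gives a barrier of 38.2 kcal/mol in free energy (harmonic, 1 atm) above the separated molecules at ωB97M-V/def2-TZVP//B3LYP-D3(BJ)/def2-SVP in the gas phase. Going from electronic energy to free energy (harmonic, 1 atm) at B3LYP-D3(BJ)/def2-SVP in the gas phase raises the barrier, counted from the separated molecules, by 13.8 kcal/mol. The low-mode treatment gives a barrier of 38.9 kcal/mol in free energy (low modes after Grimme, 1 atm) above the separated molecules at ωB97M-V/def2-TZVP//B3LYP-D3(BJ)/def2-SVP in the gas phase. A change of standard state leads to a barrier of 36.3 kcal/mol in free energy (harmonic, 1 M) above the separated molecules at ωB97M-V/def2-TZVP//B3LYP-D3(BJ)/def2-SVP in the gas phase. With both changes the figure is a barrier of 37.0 kcal/mol in free energy (low modes after Grimme, 1 M) above the separated molecules at ωB97M-V/def2-TZVP//B3LYP-D3(BJ)/def2-SVP in the gas phase.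

Other levels can be applied to the same structures. On the geometries optimised at B3LYP-D3(BJ)/def2-SVP, the saddle point's and those of the minima on both sides, the barrier in electronic energy above the separated molecules in the gas phase comes to 19.1 kcal/mol at B3LYP-D3(BJ)/def2-SVP, 18.2 kcal/mol at B3LYP-D3(BJ)/6-31G(d), 22.4 kcal/mol at B3LYP-D3(BJ)/def2-TZVP, 17.4 kcal/mol at PBE0-D3(BJ)/def2-SVP and 24.4 kcal/mol at ωB97M-V/def2-TZVP. For the first alternative, set against B3LYP-D3(BJ)/def2-SVP, B3LYP-D3(BJ)/6-31G(d)//B3LYP-D3(BJ)/def2-SVP moves the barrier, counted from the separated molecules, by 0.9 kcal/mol, which counts as about the same, both in electronic energy in the gas phase. For the second, set against B3LYP-D3(BJ)/def2-SVP, B3LYP-D3(BJ)/def2-TZVP//B3LYP-D3(BJ)/def2-SVP raises the barrier, counted from the separated molecules, by 3.3 kcal/mol, both in electronic energy in the gas phase. For the third, set against B3LYP-D3(BJ)/def2-SVP, PBE0-D3(BJ)/def2-SVP//B3LYP-D3(BJ)/def2-SVP lowers the barrier, counted from the separated molecules, by 1.7 kcal/mol, both in electronic energy in the gas phase.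

The step leads on to its product. The step has a -29.5 kcal/mol reaction energy in electronic energy between the minima at the two ends of the path at B3LYP-D3(BJ)/def2-SVP in the gas phase. The path shows a -34.4 kcal/mol reaction energy in electronic energy between the minima at the two ends of the path at ωB97M-V/def2-TZVP//B3LYP-D3(BJ)/def2-SVP in the gas phase. The calculation ends on a -40.7 kcal/mol reaction energy in electronic energy between the separate, relaxed molecules of the two sides at ωB97M-V/def2-TZVP//B3LYP-D3(BJ)/def2-SVP in the gas phase. The blind forecast of -21.0 kcal/mol for the reaction energy in electronic energy between the separate, relaxed molecules of the two sides at ωB97M-V/def2-TZVP//B3LYP-D3(BJ)/def2-SVP in the gas phase lies 19.7 kcal/mol over the calculated value.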